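Let us put the step on the board: `c1(OC)c([c:3]c(cc1)C1[C@H](O)C/C(=N/O)C=1c1cc(c(OC)c(c1)OC)OC)OC[CH:6]=[CH2:9]>>COc1cc(cc(c1OC)OC)C1=C([C@@H](C/C1=N/O)O)c1[c:3]2[CH2:9][CH:6]COc2c(cc1)OC`. We begin with the neighbours of the reacting atoms. C3 is the radical carbon of the aryl ring, and it stands between the ring carbon that carries the oxygen of the allyl group and the ring carbon bonded to the oxime-bearing ring. C6 is the inner carbon of the allyl group, bonded to the methylene next to that oxygen, and C9 is the terminal methylene. As drawn, the step is an attack of an aryl radical on an allyl group that makes a six-membered ring. Reading the two sides, C9-C3 forms and C9-C6 becomes single. In the product, C6 carries the unpaired electron.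

Now the open questions. How close are C9 and C3 at the saddle point? How long is C9-C6 there? How high does the barrier lie, and where does the step finish?

For the double bond we note C9-C6 at 1.32 Å at the path's reactant end. The optimised saddle point shows a C9-C3 distance of 2.30 Å at the transition state, and beside it C9-C6 at 1.34 Å in the transition state. The new ring shows C9-C3 measuring 1.51 Å at the path's product end and C9-C6 at 1.49 Å at the product end.

For the energies, the scale is gas-phase electronic energy, from the path's first minimum. The source of the energies and structures is OrbMol v2, a neural network potential. The calculation puts this closure at a barrier of 8.8 kcal/mol. Across the whole step we have a -34.5 kcal/mol reaction energy from start to end of the path. The path was followed from a single initial conformer. The potential was fitted to ωB97M-V with def2-TZVPD.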